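`CO[C:9]1=[CH:8][CH:7]=[CH:4]C1.CCC[CH:2]=[O:6]`

I start with what is drawn. A methoxy group sits on C9, at one end of the diene in the five-membered ring. A ring methylene joins C9 to C4, the other end of that diene. C2 is the aldehyde carbon: it carries a propyl chain and a double bond to O6. I write the step down: `CO[C:9]1=[CH:8][CH:7]=[CH:4]C1.CCC[CH:2]=[O:6]>>CCC[C@H:2]1[C@@H:4]2C[C@@:9](OC)([CH:8]=[CH:7]2)[O:6]1`.

As drawn, from left to right, this step is a hetero-Diels-Alder reaction of a diene with a heterodienophile.

Now I read off the bonds. Two bonds must form: C4-C2 and C9-O6. C2-O6 drops to a single bond. C8-C9 and C4-C7 drop to single bonds, and C7-C8 rises to a double bond. The new ring runs through C4, C2, O6, C9, C8 and C7, six atoms.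

Before any number, I set down a forecaster's reasoning. The forecaster reasoned that an aldehyde is a poor dienophile without a Lewis acid. It expected this uncatalyzed barrier to be clearly higher than for an ordinary carbon dienophile on a cyclopentadiene. The forecaster reasoned that the methoxy group should narrow the frontier gap and lower the barrier relative to an unsubstituted diene. The forecaster expected a weaker driving force than in an all-carbon case because a strong carbon-oxygen double bond would be consumed. The forecaster thought the new ring would contribute real stabilization. It expected an exothermic step.

Now I fix the convention: here the level is ωB97M-V/def2-TZVP//B3LYP-D3(BJ)/def2-SVP in the gas phase, energies are told in electronic energy and a barrier is measured from the separated molecules, save where something else is named. How high is the saddle point? The calculation gives a 15.2 kcal/mol barrier at ωB97M-V/def2-TZVP//B3LYP-D3(BJ)/def2-SVP in the gas phase, in electronic energy, above the separated molecules. The blind forecast of 24.0 kcal/mol for the barrier in electronic energy above the separated molecules at ωB97M-V/def2-TZVP//B3LYP-D3(BJ)/def2-SVP in the gas phase came out 8.8 kcal/mol too high.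

That is the bare electronic number, so I go on through the kinds of energy. Zero-point energy comes next, and I get a 17.4 kcal/mol barrier at ωB97M-V/def2-TZVP//B3LYP-D3(BJ)/def2-SVP in the gas phase, in electronic energy with zero-point energy, above the separated molecules. Enthalpy brings a 16.6 kcal/mol barrier at ωB97M-V/def2-TZVP//B3LYP-D3(BJ)/def2-SVP in the gas phase, in enthalpy, above the separated molecules.

The free energy of activation is the Gibbs free energy of the transition state minus that of the starting point, the quantity that enters a rate constant. The harmonic treatment yields a 30.7 kcal/mol barrier at ωB97M-V/def2-TZVP//B3LYP-D3(BJ)/def2-SVP in the gas phase, in free energy (harmonic, 1 atm), above the separated molecules. I change the standard state and have a 28.8 kcal/mol barrier at ωB97M-V/def2-TZVP//B3LYP-D3(BJ)/def2-SVP in the gas phase, in free energy (harmonic, 1 M), above the separated molecules. I go back to the first standard state, treat the low modes after Grimme, and find a 31.2 kcal/mol barrier at ωB97M-V/def2-TZVP//B3LYP-D3(BJ)/def2-SVP in the gas phase, in free energy (low modes after Grimme, 1 atm), above the separated molecules. With both changes in place I settle on a 29.3 kcal/mol barrier at ωB97M-V/def2-TZVP//B3LYP-D3(BJ)/def2-SVP in the gas phase, in free energy (low modes after Grimme, 1 M), above the separated molecules.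

Where do I start the count? The two partners can sit in a complex at the reactant end of the path, and that minimum is a zero of its own. From there the calculation has an 18.9 kcal/mol barrier at ωB97M-V/def2-TZVP//B3LYP-D3(BJ)/def2-SVP in the gas phase, in electronic energy, above the complex of the two partners. The same zero carries a 22.8 kcal/mol barrier at ωB97M-V/def2-TZVP//B3LYP-D3(BJ)/def2-SVP in the gas phase, in free energy (low modes after Grimme, 1 M), above the complex of the two partners.

Where does the step lead? The path has a reaction energy of -8.8 kcal/mol at ωB97M-V/def2-TZVP//B3LYP-D3(BJ)/def2-SVP in the gas phase, in electronic energy, between the minima at the two ends of the path. I also note a reaction energy of -4.2 kcal/mol at B3LYP-D3(BJ)/def2-SVP in the gas phase, in electronic energy, between the minima at the two ends of the path. The step has a reaction energy of -12.7 kcal/mol at ωB97M-V/def2-TZVP//B3LYP-D3(BJ)/def2-SVP in the gas phase, in electronic energy, between the separate, relaxed molecules of the two sides. The blind forecast of -21.0 kcal/mol for the reaction energy in electronic energy between the separate, relaxed molecules of the two sides at ωB97M-V/def2-TZVP//B3LYP-D3(BJ)/def2-SVP in the gas phase came out 8.3 kcal/mol too low.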